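Which bonds have to change in `[CH2:3]=[CH:7]COc1ncc(c[c:5]1)N1C2(CCC2)C(=O)N(C1=S)c1cnc(c(c1)C(F)(F)F)C#N>>c1c(C(F)(F)F)c(ncc1N1C(N(C2(CCC2)C1=O)c1c[c:5]2c(OC[C@@H:7]2[CH2:3])nc1)=S)C#N`? You need one new bond, C7-C5, and no bond breaks. C3-C7, a double bond in the reactant, falls to a single bond. Now look at the atoms involved. C5 is the pyridine ring carbon that carries the unpaired electron, and its neighbour on one side bears the ether oxygen. That oxygen is tied to a methylene group, and the methylene group to C7, the inner carbon of the allyl group. C3 is the terminal methylene carbon, and in the product the unpaired electron sits there, on a carbon hanging from the new ring. The cyano and trifluoromethyl groups stand on the other pyridine ring. What happens here is a closure of a five-membered ring by an aryl radical at an allyl group.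

What should you ask next? How close are C7 and C5 at the saddle, and how far has C3-C7 stretched? The transition state has C7-C5 measuring 2.29 Å at the transition state. For the other bond, you read C3-C7 measuring 1.32 Å at the path's start and C3-C7 measuring 1.35 Å at the transition state. In the closed ring you find C7-C5 measuring 1.51 Å at the end of the path and C3-C7 measuring 1.48 Å at the path's end.

Now you can turn to the energies: barriers count from the starting minimum, as gas-phase electronic energy. A neural network potential named OrbMol v2 gave both energies and geometries. How high is the climb to this transition state? The calculation yields a barrier of 2.7 kcal/mol. And where does the step finish? Ring closure comes with a -34.0 kcal/mol reaction energy, between the minima at either end. The barrier comes from a single starting conformer. The potential imitates ωB97M-V in def2-TZVPD.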